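`[CH:6]#[N+:4][NH-:5].O=[N+]([O-])c1ccc([C:2]#[CH:3])cc1`

We begin with the ring of five reacting atoms at the saddle point, C6, N4, N5, C2 and C3, and we write the whole step on the board beside it: `[CH:6]#[N+:4][NH-:5].O=[N+]([O-])c1ccc([C:2]#[CH:3])cc1>>O=[N+]([O-])c1ccc(-[c:2]2[nH:5][n:4][cH:6][cH:3]2)cc1`.

Let us read the left side slowly. In `[CH:6]#[N+:4][NH-:5]`, C6 carries one hydrogen and is drawn with a triple bond to N4. N4 carries the formal plus charge, and N5, with its hydrogen, carries the formal minus charge. In `[CH:3]#[C:2]c1ccc([N+](=O)[O-])cc1`, C3 is the alkyne end with the hydrogen, and C2 is attached to the benzene ring, para to the nitro group. Two bonds form: C6-C3 is one new bond, and N5-C2 is the other. On the right we have `O=[N+]([O-])c1ccc(-[c:2]2[cH:3][cH:6][n:4][nH:5]2)cc1`, whose five-membered ring holds two nitrogens and three carbons, with the benzene ring on C2 and the hydrogen still on N5.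

The step drawn here, read from left to right, is a 1,3-dipolar cycloaddition of a nitrile imine to an alkyne.

The saddle point and the minima on both sides were optimised at B3LYP-D3(BJ)/def2-SVP, and every other level here is a single point on those geometries. That leaves us with open questions. How high is the barrier on the way to this ring of five atoms? And how far does that number differ from one level to the next for this one saddle point? Before any energy goes on the board, we fix our convention: what follows is electronic energy at B3LYP-D3(BJ)/def2-SVP in the gas phase wherever nothing else is named, with each barrier counted from the separated molecules.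

We take the shifts ahead of the barriers, going through the other levels one basis set after another, and we end on the level with a different functional. What happens at the first single point?

In electronic energy in the gas phase, the change from B3LYP-D3(BJ)/def2-SVP to B3LYP-D3(BJ)/6-31G(d)//B3LYP-D3(BJ)/def2-SVP lowers the barrier, counted from the separated molecules, by 1.2 kcal/mol.

We write the next entry under it: in electronic energy in the gas phase, the change from B3LYP-D3(BJ)/def2-SVP to B3LYP-D3(BJ)/def2-TZVP//B3LYP-D3(BJ)/def2-SVP raises the barrier, counted from the separated molecules, by 2.2 kcal/mol.

The third entry completes the column: in electronic energy in the gas phase, the change from B3LYP-D3(BJ)/def2-SVP to ωB97X-D/6-311+G(d,p)//B3LYP-D3(BJ)/def2-SVP raises the barrier, counted from the separated molecules, by 3.7 kcal/mol.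

Now we want the barriers themselves, starting from the geometry's own level and keeping the same order. With the saddle point and the minima on both sides kept as optimised at B3LYP-D3(BJ)/def2-SVP, the barrier in electronic energy above the separated molecules in the gas phase comes to 4.0 kcal/mol at B3LYP-D3(BJ)/def2-SVP, 2.8 kcal/mol at B3LYP-D3(BJ)/6-31G(d), 6.1 kcal/mol at B3LYP-D3(BJ)/def2-TZVP and 7.7 kcal/mol at ωB97X-D/6-311+G(d,p).

What about the two ends of the step? We make a fresh column for the reaction energies, again in the same order of levels.

The calculation gives a -110.7 kcal/mol reaction energy in electronic energy between the separate, relaxed molecules of the two sides at B3LYP-D3(BJ)/def2-SVP in the gas phase. The next line carries a -111.2 kcal/mol reaction energy in electronic energy between the separate, relaxed molecules of the two sides at B3LYP-D3(BJ)/6-31G(d)//B3LYP-D3(BJ)/def2-SVP in the gas phase. Under it we write a -102.6 kcal/mol reaction energy in electronic energy between the separate, relaxed molecules of the two sides at B3LYP-D3(BJ)/def2-TZVP//B3LYP-D3(BJ)/def2-SVP in the gas phase. The column closes with a -112.4 kcal/mol reaction energy in electronic energy between the separate, relaxed molecules of the two sides at ωB97X-D/6-311+G(d,p)//B3LYP-D3(BJ)/def2-SVP in the gas phase.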